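Three bonds have to be made or broken in `CC(C)(C)c1ccc[c:7]([C:8](=O)[N:6]=[N+:1]=[N-:5])c1>>CC(C)(C)c1ccc[c:7]([N:6]=[C:8]=O)c1.[N:1]#[N:5]`: C7-N6, C7-C8 and N6-N1. The step drawn here, read from left to right, is a Curtius rearrangement.

What is the molecule on the left? It is an acyl azide built on a six-membered benzene ring. The ring carbon C7 bears the carbonyl carbon C8, and C8 carries a doubly bonded oxygen and the azide chain of N6, N1 and N5. N6 is singly bonded to C8 and doubly bonded to N1, and N1 is doubly bonded to N5. N1 has a formal positive charge and N5 a formal negative charge.

What stands on the right? There are two separate molecules. One is an aryl isocyanate, in which C7 bears N6, N6 is doubly bonded to C8, and C8 has a double bond to oxygen. The other is dinitrogen, made of N1 and N5 joined by a triple bond, with no formal charge on either atom.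

Which bonds are new, and which are gone? C7-N6 is new on the product side, while C7-C8 and N6-N1 are gone. C7 passes from C8 to N6, and N6 leaves N1, which departs with N5.

What happens to the bonds that link atoms on both sides? C8-N6 rises to a double bond. N1-N5 rises to a triple bond.

What sits at the reacting atoms? Neither C8 nor N6 bears a hydrogen. C7 lies between two ring carbons, each bearing one hydrogen, and a tert-butyl group stands on the ring meta to C7. N6 has two bonded neighbours on each side: C8 and N1 on the left, C7 and C8 on the right.

Only the level of the energy changes: the geometries are those of B3LYP-D3(BJ)/def2-SVP; each reaction energy is taken between the separate, relaxed molecules of the two sides; the energies are electronic, in the gas phase. This step's reaction energy is -43.7 kcal/mol at B3LYP-D3(BJ)/def2-SVP and -52.8 kcal/mol at ωB97M-V/def2-TZVP; that is a shift of -9.1 kcal/mol. Over 224 counted steps of this class, the shift has a median of -9.1 kcal/mol, eight of ten from -9.6 kcal/mol to -8.6 kcal/mol; among those counted, this step lies inside that span. On a further step of the class, the class's rule gives its reaction energy at ωB97M-V/def2-TZVP as the one at B3LYP-D3(BJ)/def2-SVP less 9.1 kcal/mol, allowing 0.5 kcal/mol, that span's farthest reach from its median; that margin is on the change of level alone. Worked on this step, -43.7 kcal/mol less 9.1 kcal/mol makes -52.8 kcal/mol: the value at ωB97M-V/def2-TZVP, to the tenth.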